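You have this step on the board: `CO[B:7](OC)[CH2:4][C:1]#[CH:2].FC[CH:6]=[O:9]>>CO[B:7](OC)[O:9][C@@H:6](CF)[CH:2]=[C:1]=[CH2:4]`. Two bonds have to be made and one broken: C2-C6 and B7-O9 form, C4-B7 breaks. Start with the left side. B7 carries two methoxy groups and is bonded to C4; C4 is joined to C1, and C1 is joined to C2 by the triple bond. In the partner, C6 carries the fluoromethyl group and is double-bonded to O9. Now the right side. B7 is bonded to O9, C6 is bonded to C2, and C2, C1 and C4 form a chain of two double bonds.

Where does the boron go? From C4 to O9. Where does C6 find its new carbon? At C2, the end of the triple bond away from C4. So C1-C4 rises to a double bond, O9-C6 drops to a single bond, and C2-C1, triple on the left, is double on the right. The step drawn here, read from left to right, is a propargylboration of an aldehyde, in which the far end of the triple bond takes the carbonyl carbon over a ring of six. At the saddle point, the reacting atoms run C2, C1, C4, B7, O9, C6 and back to C2.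

The saddle point and the minima on both sides were optimised at B3LYP-D3(BJ)/def2-SVP; every other level here is a single point on those geometries. That leaves you two open questions. How high is this saddle point at the level where it was found, and what do other levels give on the very same structures?

Unless something else is named, an energy here is an electronic energy at B3LYP-D3(BJ)/def2-SVP in the gas phase, and a barrier is counted from the separated molecules. So, how high is the saddle point? The calculation finds a barrier in electronic energy above the separated molecules at B3LYP-D3(BJ)/def2-SVP in the gas phase that comes to 0.3 kcal/mol. The two molecules also have a complex, and that gives you a second place to count from. From there the saddle point stands at a barrier in electronic energy above the complex of the two partners at B3LYP-D3(BJ)/def2-SVP in the gas phase that comes to 10.8 kcal/mol. How far apart do the two counts lie? Counted from the complex of the two partners the barrier in electronic energy at B3LYP-D3(BJ)/def2-SVP in the gas phase is 10.5 kcal/mol higher than counted from the separated molecules. Keep basis-set superposition in mind: with a double-zeta basis, partners that sit close use each other's basis functions, so the complex and the saddle point both come out a few kcal/mol too low relative to the separated molecules.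

Now keep the structures and change the level. What does the next single point give you? It gives a barrier in electronic energy above the separated molecules at B3LYP-D3(BJ)/6-31G(d)//B3LYP-D3(BJ)/def2-SVP in the gas phase that comes to 0.3 kcal/mol. And from the complex? The same saddle point shows a barrier in electronic energy above the complex of the two partners at B3LYP-D3(BJ)/6-31G(d)//B3LYP-D3(BJ)/def2-SVP in the gas phase that comes to 10.2 kcal/mol. Now one more single point on those geometries: how high is the saddle point there? You get a barrier in electronic energy above the separated molecules at ωB97M-V/def2-TZVP//B3LYP-D3(BJ)/def2-SVP in the gas phase that comes to 6.5 kcal/mol.

What about the two ends of the step, the starting molecules and the product `C=C=C[C@H](CF)OB(OC)OC`? In the same order of levels, you begin with a reaction energy of -51.7 kcal/mol in electronic energy between the separate, relaxed molecules of the two sides at B3LYP-D3(BJ)/def2-SVP in the gas phase. The next single point brings a reaction energy of -51.7 kcal/mol in electronic energy between the separate, relaxed molecules of the two sides at B3LYP-D3(BJ)/6-31G(d)//B3LYP-D3(BJ)/def2-SVP in the gas phase. The third level brings a reaction energy of -46.9 kcal/mol in electronic energy between the separate, relaxed molecules of the two sides at ωB97M-V/def2-TZVP//B3LYP-D3(BJ)/def2-SVP in the gas phase.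

Now return to the barrier, and set each single point against the level of the geometry. Take them in the same order. Set against B3LYP-D3(BJ)/def2-SVP, B3LYP-D3(BJ)/6-31G(d)//B3LYP-D3(BJ)/def2-SVP moves the barrier, counted from the separated molecules, by 0.0 kcal/mol, which counts as about the same, both in electronic energy in the gas phase. And the third level? Set against B3LYP-D3(BJ)/def2-SVP, ωB97M-V/def2-TZVP//B3LYP-D3(BJ)/def2-SVP raises the barrier, counted from the separated molecules, by 6.2 kcal/mol, both in electronic energy in the gas phase.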